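A: Take the left side of `COC(=O)O[C:4]1=[CH:3][C@H:6](c2ccccc2)[O:1][C:9](=O)[CH2:7]1>>COC(=O)O[C:4](/[CH:3]=[CH:6]\c1ccccc1)=[CH2:7].O=[C:9]=[O:1]`. The drawn ring has six members. C4 carries the oxygen of the methoxycarbonyloxy group and is double-bonded to C3. C6 carries the phenyl group and a hydrogen, and it is bonded to O1. C9 is the ring's carbonyl carbon, between O1 and C7. C7 is a methylene joining C9 to C4.

B: And on the right side?

A: C7-C9 breaks and C6-O1 breaks, and O1 and C9 leave as carbon dioxide. C7-C4 rises to a double bond. C3-C6 rises to a double bond. C4-C3 drops to a single bond, and O1-C9 gains double-bond character. As drawn, from left to right, this step is a retro-hetero-Diels-Alder loss of carbon dioxide from a 3,6-dihydro-2-pyranone to a diene.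

B: How high is the saddle point of this step? Which kind of energy is meant by the barrier, and counted from where?

A: The convention comes first: the level is ωB97M-V/def2-TZVP//B3LYP-D3(BJ)/def2-SVP in the gas phase and the energies are given in electronic energy, unless something else is named; a barrier is counted from the reactant at its lowest located minimum. On that footing the calculation finds a barrier in electronic energy above the reactant at its lowest located minimum at ωB97M-V/def2-TZVP//B3LYP-D3(BJ)/def2-SVP in the gas phase that comes to 43.9 kcal/mol.

B: And with zero-point energy?

A: Here the step has a barrier in electronic energy with zero-point energy above the reactant at its lowest located minimum at ωB97M-V/def2-TZVP//B3LYP-D3(BJ)/def2-SVP in the gas phase that comes to 41.2 kcal/mol.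

B: Thermal terms next?

A: The step shows a barrier in enthalpy above the reactant at its lowest located minimum at ωB97M-V/def2-TZVP//B3LYP-D3(BJ)/def2-SVP in the gas phase that comes to 41.5 kcal/mol.

B: What exactly is the free energy of activation?

A: It is the height of the pass that enters the rate constant, with the thermal motion of the molecules at a given temperature and pressure taken in. The saddle point carries a barrier in free energy (harmonic, 1 atm) above the reactant at its lowest located minimum at ωB97M-V/def2-TZVP//B3LYP-D3(BJ)/def2-SVP in the gas phase that comes to 41.3 kcal/mol.

B: What does the treatment of low modes do?

A: The other treatment gives a barrier in free energy (low modes after Grimme, 1 atm) above the reactant at its lowest located minimum at ωB97M-V/def2-TZVP//B3LYP-D3(BJ)/def2-SVP in the gas phase that comes to 41.1 kcal/mol.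

B: And the standard state?

A: The harmonic route now gives a barrier in free energy (harmonic, 1 M) above the reactant at its lowest located minimum at ωB97M-V/def2-TZVP//B3LYP-D3(BJ)/def2-SVP in the gas phase that comes to 41.3 kcal/mol. The Grimme route gives a barrier in free energy (low modes after Grimme, 1 M) above the reactant at its lowest located minimum at ωB97M-V/def2-TZVP//B3LYP-D3(BJ)/def2-SVP in the gas phase that comes to 41.1 kcal/mol.

B: From where is all this counted?

A: One molecule goes in, so the count starts from that one molecule. The minimum at the reactant end of the path is a starting point of its own. Counted so, the step has a barrier in electronic energy above the minimum at the reactant end of the path at ωB97M-V/def2-TZVP//B3LYP-D3(BJ)/def2-SVP in the gas phase that comes to 43.9 kcal/mol.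

B: Where does the step lead?

A: The step shows a reaction energy in electronic energy between the minima at the two ends of the path at B3LYP-D3(BJ)/def2-SVP in the gas phase that comes to -0.7 kcal/mol. It also shows a reaction energy in electronic energy between the minima at the two ends of the path at ωB97M-V/def2-TZVP//B3LYP-D3(BJ)/def2-SVP in the gas phase that comes to 1.2 kcal/mol.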